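`Fc1ccc([C:3]#[N+:2][O-:6])cc1.C[C:8](Cl)=[CH2:5]`

Notes for later, one step only. The ring to keep in view is the five-atom ring of reacting atoms at the saddle point, C3, N2, O6, C8 and C5, and the reaction that carries it is `Fc1ccc([C:3]#[N+:2][O-:6])cc1.C[C:8](Cl)=[CH2:5]>>C[C@:8]1(Cl)[O:6][N:2]=[C:3](c2ccc(F)cc2)[CH2:5]1`.

Start on the left side. `[O-:6][N+:2]#[C:3]c1ccc(F)cc1` is a nitrile oxide. C3 carries the fluorophenyl group, with the fluorine para to C3, and is joined by a triple bond to N2. N2 bears a formal plus, and O6, bonded to N2, bears a formal minus. That makes a chain of three atoms, C3, N2, O6, with a carbon at one end and an oxygen at the other. The partner is `[CH2:5]=[C:8](C)Cl`, with its double bond between C5 and C8. C5 is a plain methylene end with two hydrogens. C8 bears a methyl group and a chlorine.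

Now count what has to happen. Each end of the chain takes up a new bond, and the alkene offers two ends. As drawn, C3 goes to C5 and O6 goes to C8. C3-C5 forms and O6-C8 forms: two bonds form in this step. In the same step, C3-N2 drops to a double bond and C5-C8 drops to a single bond. The O6-N2 link is drawn single on both sides. The chlorine and the methyl group stay on C8, and the aryl group stays on C3.

The product is `C[C@@:8]1(Cl)[CH2:5][C:3](c2ccc(F)cc2)=[N:2][O:6]1`, a five-membered ring running O6, N2, C3, C5, C8 and back to O6. The formal charges on N2 and O6 are gone as drawn. C5 is now a ring methylene. C8 carries four different groups, chlorine, methyl, O6 and C5, and the drawing gives it one configuration.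

No structure was relaxed in a solvent: each number there rests on single points at the gas-phase geometries and is set against the gas phase; energies are electronic, at B3LYP-D3(BJ)/def2-SVP, the barrier counted from the complex of the two partners; 0.5 kcal/mol or less counts as about the same. For this step the calculation finds a barrier of 17.9 kcal/mol in the gas phase. In acetonitrile the conductor-like model lowers the barrier by 0.3 kcal/mol and SMD lowers it by 0.9 kcal/mol: the first counts as about the same as in the gas phase. In toluene the conductor-like model lowers the barrier by 0.1 kcal/mol and SMD lowers it by 0.3 kcal/mol: both count as about the same as in the gas phase. In the conductor-like model the barrier comes out about the same in acetonitrile and in toluene: 0.2 kcal/mol apart. Charges are IAO charges. The labelled atoms are C3 bearing the fluorophenyl group, N2 and O6 of the nitrile oxide, the methylene carbon C5 and the chlorine-bearing carbon C8 of the alkene; C3-C5 and O6-C8 form, C3-N2 drops to a double bond and C5-C8 drops to a single bond. The labelled atoms bear about as much charge, whatever its sign, at the transition state as at the reactant end of the path. In every 100 steps computed alike whose labelled atoms bear about as much charge, signs aside, at the transition state, acetonitrile in the conductor-like model lowers the barrier in 51, raises it in 16 and leaves it about the same in 33: this step belongs to the 33 with about the same barrier; in SMD acetonitrile lowers this step's barrier.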